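I start at the reactant end of the path, where every bond is still as drawn. The step on my page is `C=C[C:8](C(=O)OC)=[N+:5]=[N-:1].CS[C:4]#[C:7]C>>C=C[C@@:8]1(C(=O)OC)[N:5]=[N:1][C:4](SC)=[C:7]1C`.

The step drawn here, read from left to right, is a 1,3-dipolar cycloaddition of a diazo compound to an alkyne.

I read the atoms one partner at a time. In the diazo compound `C=C[C:8](C(=O)OC)=[N+:5]=[N-:1]`, C8 carries a vinyl group and the ester group. C8 is bonded to N5, and N5 is bonded to N1. N5 bears the formal positive charge and N1 bears the formal negative charge. In the alkyne `CS[C:4]#[C:7]C`, C4 carries the methylthio group and C7 carries a methyl group. C4 and C7 share the triple bond.

Now the other side of the arrow: `C=C[C@@:8]1(C(=O)OC)[N:5]=[N:1][C:4](SC)=[C:7]1C`. I compare the two sides atom by atom. Two bonds form, C8-C7 and N1-C4. The chain C8, N5, N1 and the pair C4, C7 are joined at both ends, so a ring of five atoms closes. C8 keeps the vinyl group and the ester group and now has four neighbours. C8-N5 is double on the left and single on the right. C7-C4 is triple on the left and double on the right. The formal charges on N5 and N1 are gone from the right side.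

That settles the drawing. Now I need terms for the numbers. Unless the sentence names something else, read every energy as electronic energy at B3LYP-D3(BJ)/def2-SVP in the gas phase and every barrier as measured from the complex of the two partners. Charges are IAO charges and bond orders are Wiberg bond orders in the IAO basis.

I look at C8-C7 and N1-C4 near the start of the stretch. At 4% of the stretch of the path in which the bonds change, the electronic energy at B3LYP-D3(BJ)/def2-SVP in the gas phase is 16.2 kcal/mol above the complex of the two partners, with C8-C7 at 2.63 Å (bond order 0.06), N1-C4 at 2.51 Å (0.07).

Where does the transition state lie on this stretch? 37% of the stretch of the path in which the bonds change lies before the transition state.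

How high is it? In the calculation, this transition state carries a 24.1 kcal/mol barrier at B3LYP-D3(BJ)/def2-SVP in the gas phase, in electronic energy, above the complex of the two partners. Right beside it stands a 26.4 kcal/mol barrier at ωB97M-V/def2-TZVP//B3LYP-D3(BJ)/def2-SVP in the gas phase, in electronic energy, above the complex of the two partners.

How far have the two forming bonds come at that transition state? The two forming bonds have made 29% of their change in bond order at the transition state, on average: by that measure (under 40% early, over 60% late) it is early; where it lies on the way, in per cent of the stretch, is another measure.

Which of C8-C7 and N1-C4 has come further there? N1-C4 and C8-C7 are about equally far along at the transition state.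

Do the two new bonds change together, or one after the other? Along the path C8-C7 and N1-C4 change together. I note the shape of the whole profile as well: the path has a single stage.

I go on to C8-C7 and N1-C4 once more, at the far side of the transition state. At 75% of the stretch of the path in which the bonds change, the electronic energy at B3LYP-D3(BJ)/def2-SVP in the gas phase is 4.7 kcal/mol above the complex of the two partners, with C8-C7 at 1.85 Å (bond order 0.74), N1-C4 at 1.79 Å (0.78).

The point at 75% of that stretch is not the path's end: its energy stands 31.3 kcal/mol above the minimum at the product end of the path.

The step as a whole has a reaction energy of -26.6 kcal/mol at B3LYP-D3(BJ)/def2-SVP in the gas phase, in electronic energy, between the minima at the two ends of the path.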